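Look at this step with me, class: `CCS[C@H]1C[C@@H:6]2[CH:9]=[C:2](C(=O)OC)[C@H:4]1[O:5][C:1]2=O>>CCS[C@H]1C[CH:6]=[CH:9][C:2](C(=O)OC)=[CH:4]1.O=[C:1]=[O:5]`.

The forecaster pictured the lactone bridge leaving as carbon dioxide, and it pictured the remaining six-membered ring turning into a conjugated cyclohexadiene. The step drawn here, read from left to right, is a retro-Diels-Alder loss of carbon dioxide from the bicyclic adduct of a 2-pyrone and an alkene.

What can you read off the drawing? The carbon ring holds six atoms, and the lactone bridge O5-C1 spans it from C4 to C6. Two bonds break, C6-C1 and C4-O5. On the way to the product C9-C2 drops to a single bond, while C6-C9 and C2-C4 each rise to a double bond. O5-C1 rises to a double bond in the carbon dioxide. The ester group stands on C2, and the ethylthio group stands on the ring carbon next to C4.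

How high should the climb be? The forecaster reasoned that no new sigma bond would repay the stretching of two strong sigma bonds at once. It expected the incipient conjugation to offset part of that price. The ester group should lower the barrier a little, the forecaster argued, since it would be even better conjugated in the product. The forecaster judged the ethylthio group too distant to matter much electronically. The forecaster guessed a single figure for the free-energy barrier.

And the two breaking bonds? The forecaster expected them to differ because the groups on C4 and C6 differ. It argued that C4-O5 was the weaker and more polar bond, so it should be the more stretched of the two. It reasoned that the stronger C6-C1 bond to a carbonyl carbon would be only moderately stretched. The forecaster guessed a distance for each bond. The forecaster concluded that both bonds would stand clearly beyond normal bonding distance at the saddle point. The forecaster judged that the transition state would lie roughly midway between the two ends and would count as central.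

Now to the calculation. Start with the carbon-carbon bond. The optimised structures give a C6-C1 distance of 1.53 Å at the reactant end of the path and a C6-C1 distance of 1.83 Å at the transition state. The forecast of 2.25 Å for C6-C1 was 0.42 Å too long.

What about the carbon-oxygen bond? The path runs from a C4-O5 distance of 1.45 Å at the reactant end of the path to a C4-O5 distance of 2.13 Å at the transition state. The forecast of 2.05 Å for C4-O5 was 0.08 Å too short, which counts as a hit.

For the next question you need one convention: the charges are IAO charges and the bond orders are of Wiberg's kind, in the IAO basis, at B3LYP-D3(BJ)/def2-SVP. How far has each breaking bond come, then? The saddle point has C6-C1 with a bond order of 0.55 at the transition state and C4-O5 with a bond order of 0.29. Around the ring you find C6-C9 with a bond order of 1.31 and C2-C4 with a bond order of 1.37. The same structure has C9-C2 with a bond order of 1.37 and O5-C1 with a bond order of 1.51. Put those on a common scale, and C6-C1 stands at 41% of its change in bond order, while C4-O5 stands at 68% of its change in bond order. On average the two breaking bonds stand at 55% of their change in bond order. The blind forecast that the transition state would be central holds: the saddle point is central.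

That leaves the energies, and you should know what they mean. Unless something else is named, an energy here is a free energy (harmonic, 1 M) at ωB97M-V/def2-TZVP on geometries from B3LYP-D3(BJ)/def2-SVP in the gas phase, and a barrier is counted from the reactant at its lowest located minimum.

Where does the step end? The calculation arrives at a -16.4 kcal/mol reaction energy in free energy (harmonic, 1 M) between the separate, relaxed molecules of the two sides at ωB97M-V/def2-TZVP//B3LYP-D3(BJ)/def2-SVP in the gas phase.

Does a surrounding continuum change the climb? In the calculation, going from the gas phase to a conductor-like polarizable continuum model of acetonitrile at B3LYP-D3(BJ)/def2-SVP, in electronic energy, lowers the barrier, counted from the reactant at its lowest located minimum, by 2.1 kcal/mol. With the second model, going from the gas phase to the SMD (solvation model based on density) continuum model of acetonitrile at B3LYP-D3(BJ)/def2-SVP, in electronic energy, lowers the barrier, counted from the reactant at its lowest located minimum, by 1.7 kcal/mol. For the remaining medium, going from the gas phase to the SMD (solvation model based on density) continuum model of toluene at B3LYP-D3(BJ)/def2-SVP, in electronic energy, moves the barrier, counted from the reactant at its lowest located minimum, by 0.8 kcal/mol, which counts as about the same.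

Now the height itself, method by method. On the geometries optimised at B3LYP-D3(BJ)/def2-SVP, the saddle point's and those of the minima on both sides, the barrier in free energy (harmonic, 1 M) above the reactant at its lowest located minimum in the gas phase comes to 29.5 kcal/mol at B3LYP-D3(BJ)/def2-SVP, 36.3 kcal/mol at M06-2X/def2-TZVP, 34.4 kcal/mol at ωB97X-D/6-311+G(d,p), 37.0 kcal/mol at ωB97X-D/def2-SVP and 35.7 kcal/mol at ωB97M-V/def2-TZVP. The blind forecast of 30.0 kcal/mol for the barrier in free energy (harmonic, 1 M) above the reactant at its lowest located minimum at ωB97M-V/def2-TZVP//B3LYP-D3(BJ)/def2-SVP in the gas phase was 5.7 kcal/mol too low.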